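`C[N+:6](=[CH2:7])[N-:4]C(=O)C(F)(F)F.COC[CH:5]=[CH2:9]>>COC[C@@H:5]1[CH2:7][N:6](C)[N:4](C(=O)C(F)(F)F)[CH2:9]1`

`C[N+:6](=[CH2:7])[N-:4]C(=O)C(F)(F)F.C1CC1[CH:5]=[CH2:9]>>C[N:6]1[CH2:7][C@H:5](C2CC2)[CH2:9][N:4]1C(=O)C(F)(F)F`

Each of the two reactions drawn here, read from left to right, is a 1,3-dipolar cycloaddition of an azomethine imine to an alkene.

The single change between the two structures is the group on C5: the methoxymethyl member carries a methoxymethyl group there, and the cyclopropyl member a cyclopropyl group. The rest of both drawings is the same. The azomethine imine is the same molecule in each member. Its methylene carbon C7 is double-bonded to N6, which bears a methyl group and the formal positive charge. N6 is bonded to N4, which bears the formal negative charge and a trifluoroacetyl group. The other partner is an alkene with one substituent: C9 is a bare methylene end, and C5 holds the group. In the methoxymethyl member, that group reaches C5 through a methylene carbon, followed by an ether oxygen and a methyl. In the cyclopropyl member, a three-membered carbon ring is bonded to C5 through one ring carbon.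

In both members, two bonds form: C7-C5 and N4-C9. C7-N6 drops to a single bond, C5-C9 drops to a single bond, and no bond breaks outright. The changed group therefore sits directly on an atom that receives a new bond. Each product is a saturated five-membered ring with two adjacent nitrogens. Around that ring the atoms run C5, C7, N6, N4, C9, with C9 bonded to C5. N6 keeps its methyl, N4 keeps its trifluoroacetyl group, and C5 keeps its group as a ring substituent.

A gap is called only where it is larger than 1.0 kcal/mol; every barrier below is computed at B3LYP-D3(BJ)/def2-SVP in the gas phase; the zero of both barriers is the separated molecules; no structure is optimised anew for the other kind of energy: geometries and harmonic frequencies are those of B3LYP-D3(BJ)/def2-SVP; to get the zero-point-corrected energy, the harmonic vibrations' zero-point energy is added to the electronic energy.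

The barriers in electronic energy are 5.0 kcal/mol for the methoxymethyl member and 6.5 kcal/mol for the cyclopropyl member: the two lie 1.5 kcal/mol apart, and the methoxymethyl member has the lower barrier.

In the zero-point-corrected energy the barrier is 6.6 kcal/mol for the methoxymethyl member and 7.8 kcal/mol for the cyclopropyl member; the gap is 1.2 kcal/mol, and the lower barrier is the methoxymethyl member's.

With the change of the kind of energy the methoxymethyl member's barrier moves by +1.6 kcal/mol and the cyclopropyl member's by +1.3 kcal/mol: the gap (the cyclopropyl member's barrier less the methoxymethyl member's) goes from +1.5 kcal/mol to +1.2 kcal/mol and so moves by 0.3 kcal/mol.

Over 105 counted pairs, made of 134 reactions of this class, a single barrier moves by a median of 1.6 kcal/mol, the gap of a pair by a median of 0.2 kcal/mol, signs left aside; eight of ten gaps stay within 0.5 kcal/mol; taken over the 79 pairs whose gap is called in electronic energy: the same order in the zero-point-corrected energy in 79, the other order in none, too close to call in none; this pair is among those counted.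

If a further pair of this class is in question, the gap in electronic energy carries over to the zero-point-corrected energy as it is, within 0.5 kcal/mol in eight cases of ten; against a gap's 0.2 kcal/mol, a barrier's own median move is 1.6 kcal/mol: twice as much or more; these numbers are on the change of the kind of energy alone, not on how true the harmonic treatment is.

Here the gap moves by 0.3 kcal/mol, which is within the allowance of 0.5 kcal/mol; the pair's order holds: the methoxymethyl member has the lower barrier in electronic energy and in the zero-point-corrected energy.

How often such an estimate holds was counted on some computed cases of the class; for further cases it may hold less often.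

Each member's transition state is the exo one; the endo paths are not compared here.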